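`COC(=O)C[N+:3](=[CH2:1])[O-:6].C[C:9](C)=[CH2:5]`

The first thing the forecaster reasoned on seeing the structures was that C1 carried no substituent, so the nitrone should be unencumbered and reactive.

The step as drawn is `COC(=O)C[N+:3](=[CH2:1])[O-:6].C[C:9](C)=[CH2:5]>>COC(=O)C[N:3]1[CH2:1][CH2:5][C:9](C)(C)[O:6]1`. As drawn, from left to right, this step is a 1,3-dipolar cycloaddition of a nitrone to an alkene. Partner A is `[CH2:1]=[N+:3]([O-:6])CC(=O)OC`, which bears C1, N3 and O6, and partner B is `[CH2:5]=[C:9](C)C`, which bears C5 and C9.

What do the drawings themselves offer? In partner A, N3 carries a formal positive charge, O6 carries a formal negative charge, and C1 is joined to N3 by a double bond. The ester group stands on the methylene attached to N3. In partner B, C5 is a terminal methylene double-bonded to C9, and C9 bears two methyl groups. On the product side, C1-C5 and O6-C9 are new bonds, and a five-membered ring of N3, C1, C5, C9 and O6 has closed. C1-N3 drops to a single bond, and C5-C9 drops to a single bond.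

How long should the forming bonds be at the transition state? The forecaster judged that the ester group would do little to the nitrone through the intervening methylene. The forecaster reasoned that the two methyl groups on C9 made partner B electron-rich. It concluded that the main bonding interaction should develop at the carbon-carbon end. The same methyl groups should hinder the approach of O6. The forecaster therefore expected a distinctly uneven transition state, with O6-C9 considerably longer than C1-C5.

Where on the path should the transition state lie? The forecaster reasoned that the step was strongly exothermic, with two new sigma bonds replacing a pi bond and a dipole. Long forming bonds and little pyramidalization at C9 were expected, and the forecaster concluded that the transition state should come early.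

How high should the barrier be? The forecaster judged that the bare C1 and the electron-rich partner B would both make the addition easier. It guessed a figure on that basis, counted from the complex of the two partners.

What does the calculation say of the energy? The setting, unless another is named: electronic energy, ωB97M-V/def2-TZVP//B3LYP-D3(BJ)/def2-SVP, the gas phase, with a barrier measured from the complex of the two partners. How many stages does the path have? The path has a single stage. Its two ends are separated by a -32.4 kcal/mol reaction energy between the minima at the two ends of the path, in electronic energy at ωB97M-V/def2-TZVP//B3LYP-D3(BJ)/def2-SVP in the gas phase.

And the height of the climb? The computed answer is a barrier of 17.1 kcal/mol above the complex of the two partners, in electronic energy at ωB97M-V/def2-TZVP//B3LYP-D3(BJ)/def2-SVP in the gas phase. The blind forecast of 14.0 kcal/mol for the barrier in electronic energy above the complex of the two partners at ωB97M-V/def2-TZVP//B3LYP-D3(BJ)/def2-SVP in the gas phase lies 3.1 kcal/mol under the calculated value.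

How long are the forming bonds at the saddle point? The optimised structure has C1-C5 at 2.17 Å at the transition state. The forecast of 2.15 Å for C1-C5 is 0.02 Å shorter than the calculated value and counts as a hit.

The partner bond comes next, and the same structure has O6-C9 at 2.22 Å. The forecast of 2.40 Å for O6-C9 is 0.18 Å longer than the calculated value.

What do these bonds reach once the ring is complete? The path ends with C1-C5 at 1.53 Å at the product end of the path and O6-C9 at 1.45 Å.

How much charge passes between the partners on the way up? By bond order is meant the Wiberg bond order in the IAO basis, by charge the IAO charge, at B3LYP-D3(BJ)/def2-SVP. Partner A has taken up 0.05 e of charge at the transition state, and partner B has given up 0.05 e of charge at the transition state.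

How far have the bonds come at the saddle point? The calculation finds a C1-C5 bond order of 0.40 at the transition state and an O6-C9 bond order of 0.27. Inside the partners the structure has a C1-N3 bond order of 1.37, a C5-C9 bond order of 1.52 and an N3-O6 bond order of 1.21.

C1-C5 has covered 39% of the way to its product bond order, and O6-C9 has covered 30% of the way to its product bond order. On average the two forming bonds stand at 34% of their change in bond order. The blind forecast that the transition state would be early holds: this is an early transition state.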